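A: This drawing is where the forecaster's first thought started: `CC(C)C[C:4](=[O:2])[CH2:6][B:8]1OCCCO1>>CC(C)C[C:4]([O:2][B:8]1OCCCO1)=[CH2:6]`.

B: Read it for me before we say anything else.

A: As drawn, from left to right, this step is a 1,3-shift of boron from carbon to oxygen in an alpha-boryl ketone. C6 is the methylene carbon between the boron and the carbonyl carbon C4. O2 is the carbonyl oxygen on the left side and an oxygen on boron on the right side. The ring in the boryl group has six members, two of them oxygen. B8-C6 breaks and B8-O2 forms. C4-O2 drops to a single bond and C6-C4 rises to a double bond.

B: And what did the forecaster make of that?

A: The forecaster pictured the boron passing from carbon to oxygen through a cyclic arrangement of B8, C6, C4 and O2. The forecaster reasoned that the carbonyl oxygen would attack the empty orbital on boron, while the bond to carbon would be released into the developing pi system.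

B: What part would the boryl ring play?

A: The forecaster argued that the two ring oxygens would donate into the vacant orbital of boron. It reasoned that this would make boron less electrophilic and would give the attack of the oxygen less assistance.

B: What should that do to the barrier?

A: It should push the barrier up. The forecaster judged that a boron-oxygen bond would be much stronger than a boron-carbon bond, and it reasoned that this would hold the barrier down.

B: And the look of the transition state?

A: The forecaster expected both partial bonds to be stretched relative to their equilibrium values. It pictured bond breaking and bond forming in balance, and it concluded that the transition state would be central.

B: Now the calculation. What motion carries the atoms over?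

A: The optimised saddle point has a single imaginary frequency of 369i cm-1. Of the stretching of the two forming and breaking bonds in the imaginary mode, B8-C6 makes up 71%.

B: Take B8-C6 next.

A: The computed path runs from B8-C6 measuring 1.58 Å at the reactant end of the path to B8-C6 measuring 1.80 Å at the transition state. The forecast of 2.05 Å for B8-C6 is 0.25 Å longer than the calculated value.

B: And B8-O2?

A: Counted back from the product, the path goes from B8-O2 measuring 1.37 Å at the product end of the path to B8-O2 measuring 1.59 Å at the transition state. The forecast of 1.85 Å for B8-O2 is 0.26 Å longer than the calculated value.

B: How far have the bonds come at that point?

A: The charges are IAO charges and the bond orders are of Wiberg's kind, in the IAO basis, at B3LYP-D3(BJ)/def2-SVP. The calculation shows a B8-O2 bond order of 0.64 at the transition state and a B8-C6 bond order of 0.62. Beside them stand a C6-C4 bond order of 1.21 and a C4-O2 bond order of 1.43. B8-O2 stands at 58% of its change in bond order, and B8-C6 stands at 34% of its change in bond order. On average the two forming and breaking bonds stand at 46% of their change in bond order. The blind forecast that the transition state would be central holds: this is a central transition state. At the transition state, B8-O2 is further along than B8-C6. Measured by change in bond order, bond forming thus runs ahead of bond breaking, whereas the forecaster pictured the two in balance. Along the path the bonds change in one stage.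

B: What do the charges do on the way there?

A: The path runs from O2 with a charge of -0.42 e at the reactant end of the path to O2 with a charge of -0.34 e at the transition state. At the boron it runs from B8 with a charge of 0.49 e at the reactant end of the path to B8 with a charge of 0.53 e at the transition state.

B: Then the energies. What are they counted against?

A: Unless something else is named, an energy here is an electronic energy with zero-point energy at ωB97M-V/def2-TZVP on geometries from B3LYP-D3(BJ)/def2-SVP in the gas phase and a barrier is counted from the reactant at its lowest located minimum. The step as a whole comes to a reaction energy of -9.0 kcal/mol in electronic energy with zero-point energy between the reactant and the product, each at its lowest located minimum at ωB97M-V/def2-TZVP//B3LYP-D3(BJ)/def2-SVP in the gas phase.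

B: Does a polar continuum touch the barrier?

A: At B3LYP-D3(BJ)/def2-SVP, in electronic energy, the SMD (solvation model based on density) continuum model of acetonitrile in place of the gas phase moves the barrier, counted from the reactant at its lowest located minimum, by 0.7 kcal/mol: the two values count as about the same.

B: How high is the barrier, then, from one functional to the next?

A: Keeping the structures of the saddle point and of the minima on both sides as B3LYP-D3(BJ)/def2-SVP gave them, the barrier in electronic energy with zero-point energy above the reactant at its lowest located minimum in the gas phase is 26.1 kcal/mol at B3LYP-D3(BJ)/def2-SVP, 28.1 kcal/mol at B3LYP-D3(BJ)/def2-TZVP, 23.7 kcal/mol at M06-2X/6-31G(d), 24.5 kcal/mol at M06-2X/def2-TZVP and 24.7 kcal/mol at ωB97M-V/def2-TZVP. The blind forecast of 22.0 kcal/mol for the barrier in electronic energy with zero-point energy above the reactant at its lowest located minimum at ωB97M-V/def2-TZVP//B3LYP-D3(BJ)/def2-SVP in the gas phase lies 2.7 kcal/mol under the calculated value.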